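In `C[C@@H]1[C@@H](CO)[C@@H:1]2[CH:5]=[N:8][C@H:2]1[N:6]=[N:4]2>>C[C@@H]1[C@@H](CO)[CH:1]=[CH:5][N:8]=[CH:2]1.[N:4]#[N:6]`, the reacting carbons C1 and C2 each carry one hydrogen, C1 stands next to the ring carbon that bears the hydroxymethyl group, and C2 stands next to the ring carbon that bears the methyl group. As drawn, from left to right, this step is a retro-Diels-Alder loss of dinitrogen from the bridged adduct of an azine and an alkene or allene. The reactant `C[C@H]1[C@H:2]2[N:8]=[CH:5][C@H:1]([N:4]=[N:6]2)[C@@H]1CO` is a bicycle with C1 and C2 as its bridgeheads. Three bridges of two atoms each join them: N4 and N6, double-bonded to each other, with N4 on C1 and N6 on C2; C5 and N8, double-bonded to each other, with C5 on C1 and N8 on C2; and the two saturated carbons with their substituents. C5 carries one hydrogen, and N8 carries none. C1-N4 breaks and N6-C2 breaks, which frees the two nitrogens as `[N:4]#[N:6]`, where N4-N6 is a triple bond. C1-C5 rises to a double bond, C2-N8 rises to a double bond, and N8-C5 drops to a single bond. The new ring compound `C[C@H]1[CH:2]=[N:8][CH:5]=[CH:1][C@@H]1CO` is a single six-membered ring of five carbons and one nitrogen, in which C1 bears its hydrogen and no nitrogen, and N8 is the one nitrogen left on C2. Harmonic frequencies, geometries and energies all come from B3LYP-D3(BJ)/def2-SVP, gas phase; both barriers are heights above the reactant at its lowest located minimum; throughout this class one molecule passes through the saddle point. A barrier with zero-point energy is the electronic barrier plus the change in the energy that vibrations retain at absolute zero. With zero-point energy the barrier of this step reads 7.4 kcal/mol, in electronic energy 9.5 kcal/mol: they differ by the correction, -2.1 kcal/mol. The corrections of 562 counted steps of the class have a median of -1.9 kcal/mol; four fifths lie from -2.0 kcal/mol to -1.7 kcal/mol; the step told here lies under that range. Taking 1.9 kcal/mol off the electronic barrier of each of these steps gave the one with zero-point energy to within 0.2 kcal/mol in at least four cases in five: the margin to keep. On this step the rule predicts 7.6 kcal/mol, the calculation finds 7.4 kcal/mol, 0.2 kcal/mol away, inside the margin; the margin is the greater distance from the median to an end of the range, so a step past the end nearer the median may still fall inside it.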